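`CCCNC(=O)c1cccc2c1o[c:7](-[c:6]1[cH:1]c(Br)[n:4][n:8]1-[c:2]1[n:3]ccc[c:10]1[Cl:9])[n:5]2`
`Cc1nn[c:15]([Cl:11])[c:14](-[c:19]2[c:12](F)ccc[c:16]2[F:17])[c:13]1-[c:18]1ccc(Cl)nc1`

Rings first: on the board we draw a benzoxazole with a propyl amide on its benzene ring, joined through C7-C6 to a bromopyrazole, whose N8 carries a pyridine at C2, as in `CCCNC(=O)c1cccc2c1o[c:7](-[c:6]1[cH:1]c(Br)[n:4][n:8]1-[c:2]1[n:3]ccc[c:10]1[Cl:9])[n:5]2`, compound P. Beside it we sketch a pyridazine with a methyl group, joined through C14-C19 to a benzene ring and through C13-C18 to a chloropyridine, as in `Cc1nn[c:15]([Cl:11])[c:14](-[c:19]2[c:12](F)ccc[c:16]2[F:17])[c:13]1-[c:18]1ccc(Cl)nc1`, compound Q. The origin of both energies and geometries is the neural network potential OrbMol v2. We circle the bonds N8-C2 and C14-C19, and each of them joins an aromatic ring to an aromatic ring. The step, each time, is a biaryl-type turn through the plane. At the circled bonds the drawings also part ways: N8-C2 runs from a ring nitrogen of a pyrazole to a pyridine carbon, while C14-C19 runs from a pyridazine carbon to a benzene carbon. The molecules differ in more than the groups beside the axis. We pick up the coloured pen and begin with compound P. Of the four atoms beside the axis of compound P, N4 is bare, C6 bears an aryl ring, N3 is bare and C10 bears a chlorine. Swinging the pyridine through on the board, we pair the atoms as they pass. At the saddle point C6 of compound P faces N3 and N4 faces C10. The potential was built to copy ωB97M-V with def2-TZVPD. In the form it leaves the twist about N8-C2 of compound P is about 45°, at the saddle point 9°, in the form it reaches about 90°, and C7-C6 of compound P turns as well on the way. At the transition state, where C6 of compound P meets N3, C7···N3 is down to 2.67 Å, and where N4 of compound P passes C10, the nearest approach is N4···Cl9 at 2.91 Å. In the form it leaves N8-C2 of compound P is 1.42 Å, at the saddle point 1.42 Å, in the form it reaches 1.43 Å. The torsion C6-N8-C2-C10 of compound P measures 170° in the transition state. Now we start a column of energies beside the sketch. Counting starts at the starting minimum, in gas-phase electronic energy. The end minus the start of compound P comes to 0.4 kcal/mol, and the two count as level. We then write down a climb of 4.8 kcal/mol to the saddle point for compound P. A single starting conformer stands behind each barrier. We move the pen to compound Q, where the benzene ring swings against the pyridazine. Of the four atoms beside the axis of compound Q, C15 bears a chlorine, C13 bears an aryl ring, C12 bears a fluorine and C16 bears a fluorine. In the flat form of compound Q C15 lines up with C16, and C13 with C12. The twist about C14-C19 of compound Q reads 5° at the transition state, against about 75° in the form it leaves and about 70° in the form it reaches, and the group joined through C13-C18 of compound Q turns as well. At the transition state, where C15 of compound Q meets C16, Cl11···F17 is down to 2.62 Å. In the energy column we add a saddle point 35.7 kcal/mol above the start for compound Q. From compound P to compound Q the barrier goes up by 30.9 kcal/mol. The end minus the start of compound Q is 0.0 kcal/mol, too little to call one the lower. A single way over the top was computed for each molecule, and others may exist.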